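Here is the step as drawn: `c1c(Cl)c(cc(c1C(=O)NC[N:8]1Cc2ccccc2[C@@H]1CC)OC)N.[CH3:2][Br:9]>>CC[C@H]1c2ccccc2C[N@+:8]1(CNC(=O)c1cc(Cl)c(N)cc1OC)[CH3:2].[Br-:9]`. N8 sits in a five-membered ring fused to a benzene ring. It has three carbons on it: a ring methylene, the ring carbon that carries the ethyl group, and a methylene outside the ring, which is bonded to an amide nitrogen. That amide belongs to a benzene ring bearing chlorine, amino and methoxy groups, all some distance from N8. On the other side, C2 is a plain methyl carbon with three hydrogens and Br9. In the product, N8 carries four carbons and a positive charge, and it is drawn with a defined configuration, while Br9 is a free bromide.

The drawing shows a substitution of halide by a tertiary amine.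

One bond forms, N8-C2, and one breaks, C2-Br9. What does the saddle point look like for a chemist who only has these drawings? How far apart are the three atoms there? The transition state shows 2.03 Å for N8-C2 and 2.41 Å for C2-Br9 in the transition structure. For comparison, the optimised structures on either side have C2-Br9 measuring 1.95 Å at the path's start and N8-C2 measuring 1.50 Å at the path's end.

Do the nitrogen and the bromine sit on opposite sides of C2? The calculation finds an angle N8-C2-Br9 of 177° at the saddle.

Next, how much of each bond is there in that structure? Here, GFN2-xTB gave the Wiberg bond orders and the charges. The transition state has N8-C2 with a bond order of 0.33 in the transition structure and C2-Br9 with a bond order of 0.61.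

Which partner supplies the electrons? The substrate has given up charge at the transition state, and the bromomethane has taken up charge at the saddle point.

That leaves the question a synthetic chemist asks about any step: what is the barrier? Note that barriers start from the complex of the two partners, as gas-phase free energy (298 K and 1 atm, low modes treated after Grimme), save where noted. The geometries and energies rest on OrbMol v2, a neural network potential. This step comes out with a barrier of 23.9 kcal/mol. The barrier rests on one starting conformer. The potential imitates ωB97M-V in def2-TZVPD.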